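`C[N+:6]([C-:7](OC(F)(F)F)[CH:8]=[CH2:1])=[CH2:2]`

The bonds to reckon with are C2-C1, C7-C8, N6-C2 and C8-C1, in this reaction: `C[N+:6]([C-:7](OC(F)(F)F)[CH:8]=[CH2:1])=[CH2:2]>>C[N:6]1[C:7](OC(F)(F)F)=[CH:8][CH2:1][CH2:2]1`.

The step drawn here, read from left to right, is a 1,5-electrocyclisation of a C-vinyl azomethine ylide.

What is the reactant? It is an open chain of five atoms in the order C2, N6, C7, C8, C1, with a formal positive charge on N6 and a formal negative charge on C7. N6 carries a methyl group and is joined by a double bond to C2, a methylene end. C7 is joined by single bonds to N6 and C8, and carries the oxygen of a trifluoromethoxy group; it has no hydrogen. C8 has one hydrogen and a double bond to C1, the second methylene end.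

Where do the substituents stand? They stand at the inner atoms of the chain: the methyl group on N6 and the trifluoromethoxy group on C7. The two atoms at the ends of the chain, C1 and C2, carry hydrogens alone.

What happens to each bond? C2-C1 forms, a new bond between the two methylene ends. N6-C2 drops to a single bond. C8-C1 drops to a single bond. C7-C8 rises to a double bond. One bond is new, three change their order, and none breaks.

What is new in the product? It is a neutral five-membered ring, closed by C2-C1, and C1 and C2 are now ring methylene groups. N6 bears its methyl group at three single bonds, and C7 bears the trifluoromethoxy group at the ring double bond.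

Both barriers are electronic energies in the gas phase, counted from the reactant at its lowest located minimum, on geometries from B3LYP-D3(BJ)/def2-SVP. -2.6 kcal/mol: by so much this step's barrier moves from M06-2X/def2-TZVP, 11.1 kcal/mol, to ωB97M-V/def2-TZVP, 8.5 kcal/mol. Among the 93 steps of its class computed alike the median move is -1.6 kcal/mol; between -2.4 kcal/mol and -1.4 kcal/mol lie eight of ten: this step lies under the lower end of that span. In eight of ten or more of these steps the class's median, added to the barrier at M06-2X/def2-TZVP, gave the barrier at ωB97M-V/def2-TZVP to within 0.8 kcal/mol: on a next step of the class computed alike allow for that much. For this step the sum did not come within the allowance: 9.5 kcal/mol, 1.0 kcal/mol from its barrier at ωB97M-V/def2-TZVP; with nothing added the two barriers lie 2.6 kcal/mol apart; this step is itself among the 93 steps counted.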